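The question is how high the barrier of the following step stands and what that figure depends on: `c1coc(C/[C:3](=[O+:1]/[O-:2])[CH2:5]c2ccco2)c1>>c1coc(C/[C:3]([O:1][OH:2])=[CH:5]/c2ccco2)c1`. C3 carries O1, which bears the positive charge, and O1 carries the end oxygen O2, which bears the negative charge. C3 also bears two furylmethyl groups. C5 is the methylene carbon of one of them, so a furan ring and H5 both sit on C5. As drawn, from left to right, this step is a 1,4-shift of a hydrogen from the syn alkyl group of a carbonyl oxide to its end oxygen. H5-O2 forms and H5-C5 breaks in the same step, while C5-C3 rises to a double bond and C3-O1 drops to a single bond. The product keeps the furan ring on C5, now next to that double bond, and the second furylmethyl group stays on C3.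

The forecaster reasoned that O2 would be strongly basic and that H5 would be acidic. It reasoned that the furan ring on C5 would ease the shift through conjugation in the cyclic transition state. The forecaster expected the new double bond to be conjugated with that ring. It also reasoned that the product would shed its charge-separated character, so the step should run downhill.

For the figures that follow, barriers are counted from the reactant at its lowest located minimum; unless something else is named they are given in electronic energy, in the gas phase, at ωB97M-V/def2-TZVP//B3LYP-D3(BJ)/def2-SVP. The calculation finds a barrier in electronic energy above the reactant at its lowest located minimum at ωB97M-V/def2-TZVP//B3LYP-D3(BJ)/def2-SVP in the gas phase that comes to 20.8 kcal/mol. The blind forecast of 15.0 kcal/mol for the barrier in electronic energy above the reactant at its lowest located minimum at ωB97M-V/def2-TZVP//B3LYP-D3(BJ)/def2-SVP in the gas phase was 5.8 kcal/mol too low.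

The next kind of energy is a matter of vibrations. First comes a barrier in electronic energy with zero-point energy above the reactant at its lowest located minimum at ωB97M-V/def2-TZVP//B3LYP-D3(BJ)/def2-SVP in the gas phase that comes to 18.3 kcal/mol. Enthalpy is the next kind, with a barrier in enthalpy above the reactant at its lowest located minimum at ωB97M-V/def2-TZVP//B3LYP-D3(BJ)/def2-SVP in the gas phase that comes to 18.1 kcal/mol. Free energy then gives a barrier in free energy (harmonic, 1 atm) above the reactant at its lowest located minimum at ωB97M-V/def2-TZVP//B3LYP-D3(BJ)/def2-SVP in the gas phase that comes to 17.0 kcal/mol. Going from electronic energy to free energy (harmonic, 1 atm) at B3LYP-D3(BJ)/def2-SVP in the gas phase lowers the barrier, counted from the reactant at its lowest located minimum, by 3.8 kcal/mol.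

The treatment of low modes after Grimme gives each vibration an entropy between that of a harmonic oscillator and that of a free rotor, the nearer to the rotor the softer the vibration, while zero-point energy and enthalpy stay harmonic. That treatment yields a barrier in free energy (low modes after Grimme, 1 atm) above the reactant at its lowest located minimum at ωB97M-V/def2-TZVP//B3LYP-D3(BJ)/def2-SVP in the gas phase that comes to 17.9 kcal/mol. A change of standard state gives a barrier in free energy (harmonic, 1 M) above the reactant at its lowest located minimum at ωB97M-V/def2-TZVP//B3LYP-D3(BJ)/def2-SVP in the gas phase that comes to 17.0 kcal/mol, and with the low modes after Grimme it gives a barrier in free energy (low modes after Grimme, 1 M) above the reactant at its lowest located minimum at ωB97M-V/def2-TZVP//B3LYP-D3(BJ)/def2-SVP in the gas phase that comes to 17.9 kcal/mol.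

The count can also start elsewhere. The minimum at the reactant end of the path is a starting point of its own, and from it the calculation has a barrier in electronic energy above the minimum at the reactant end of the path at ωB97M-V/def2-TZVP//B3LYP-D3(BJ)/def2-SVP in the gas phase that comes to 18.8 kcal/mol.

Where does the step lead? The path ends with a -16.0 kcal/mol reaction energy in electronic energy between the minima at the two ends of the path at B3LYP-D3(BJ)/def2-SVP in the gas phase. The final energies show a -17.0 kcal/mol reaction energy in electronic energy between the minima at the two ends of the path at ωB97M-V/def2-TZVP//B3LYP-D3(BJ)/def2-SVP in the gas phase. The two sides also have a -20.0 kcal/mol reaction energy in electronic energy between the separate, relaxed molecules of the two sides at ωB97M-V/def2-TZVP//B3LYP-D3(BJ)/def2-SVP in the gas phase. The blind forecast of -19.0 kcal/mol for the reaction energy in electronic energy between the separate, relaxed molecules of the two sides at ωB97M-V/def2-TZVP//B3LYP-D3(BJ)/def2-SVP in the gas phase was 1.0 kcal/mol too high, which counts as a hit.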